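Let us start with what hangs on each atom. We draw `C[C:3](C)=[C:9](N)[CH:7]=O>>C[CH:3](C)[C:9](N)=[C:7]=O`. On the left, C3 carries two methyl groups and is joined by a double bond to C9. C9 carries the amino group and, on its other side, C7. C7 is the aldehyde carbon: it holds the oxygen by a double bond, and it holds H7. On the right, C3 still has its two methyl groups and now holds the former H7. C9 still has its amino group, and C7 keeps its oxygen, has a double bond to C9 and holds no hydrogen. Both sides of the arrow contain the same atoms, so one molecule is rearranging here.

Let us write down what has to happen. C3-H7 forms and C7-H7 breaks, so H7 moves from C7 to C3, across C9. C9-C7 rises to a double bond, and C9-C3 drops to a single bond. C3, C9, C7 and H7 are the reacting atoms, and at the transition state they form a ring of four atoms.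

What would someone holding only these drawings say? The forecaster reasoned that a shift of hydrogen across three atoms would be electronically disfavoured. It argued that no substituent would cancel that cost. It expected the product to be less stable than the reactant, and it concluded that the step would be endothermic. The transition state should then resemble the product and lie late. The forecaster reasoned that H7 would have to be pulled well out from C7 before the new bond to C3 could develop, so the loss of C7-H7 should lead the formation of C3-H7. The forecaster expected no intermediate, and it pictured one continuous sweep of the hydrogen in a single stage.

Now we take the marker and walk along the path, beginning from the reactant end. What follows is electronic energy at B3LYP-D3(BJ)/def2-SVP in the gas phase wherever nothing else is named, with each barrier counted from the minimum at the reactant end of the path. By bond order is meant the Wiberg bond order in the IAO basis, by charge the IAO charge. We keep our eyes on two distances and two bond orders, those of H7 to C3 and to C7. Where does H7 stand on the rising part of the profile? At 24% of the stretch of the path in which the bonds change the electronic energy at B3LYP-D3(BJ)/def2-SVP in the gas phase is 58.3 kcal/mol above the minimum at the reactant end of the path, with C3-H7 at 1.79 Å (bond order 0.11), C7-H7 at 1.19 Å (0.76).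

Now we turn to the top of the profile. Where does the transition state lie? The transition state lies at 48% of the stretch of the path in which the bonds change. And how high is it? The calculation finds a barrier in electronic energy above the minimum at the reactant end of the path at B3LYP-D3(BJ)/def2-SVP in the gas phase that comes to 67.2 kcal/mol. Beside it stands a barrier in electronic energy above the minimum at the reactant end of the path at ωB97M-V/def2-TZVP//B3LYP-D3(BJ)/def2-SVP in the gas phase that comes to 69.8 kcal/mol. The blind forecast of 68.0 kcal/mol for the barrier in electronic energy above the minimum at the reactant end of the path at B3LYP-D3(BJ)/def2-SVP in the gas phase lies 0.8 kcal/mol over the calculated value and counts as a hit. As to position, the blind forecast that the transition state would be late does not hold: judged by how far the bond changes have come, the transition state is central.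

Do the two bonds to H7 change one after the other? Let us ask this of each bond in turn. C7-H7 reaches half of its change at 48% of the stretch of the path in which the bonds change. C3-H7 reaches half of its change at 52% of that stretch. The blind forecast that C7-H7 would change before C3-H7 along the path does not hold: along the path C7-H7 and C3-H7 change together. And the shape of the path: the forecast that the path would run in one stage holds: along the path the bonds change in one stage.

We go past the saddle point and look at the same two bonds once more. At 97% of the stretch of the path in which the bonds change the electronic energy at B3LYP-D3(BJ)/def2-SVP in the gas phase is 38.8 kcal/mol above the minimum at the reactant end of the path, with C3-H7 at 1.13 Å (bond order 0.87), C7-H7 at 1.93 Å (0.04). The point at 97% of that stretch is not the path's end: its energy stands 23.9 kcal/mol above the minimum at the product end of the path. The step carries a 14.9 kcal/mol reaction energy in electronic energy between the minima at the two ends of the path at B3LYP-D3(BJ)/def2-SVP in the gas phase.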